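Start with what stays the same on both sides of the step: two rings sharing one carbon, one of them a lactone with a methyl group, the other holding a ketone and a phenyl group. Neither ring takes part in the change, and the copper keeps its carbene ligand too. Now look at the step itself. `[CuH:4]<-1(<-[CH2:2]=[CH:3]1[C@]1(C)[C@@]2(C(=O)OC1)C(C=C(O2)c1ccccc1)=O)<-[C]1N(c2c(C)cc(C)cc2C)CCN1c1c(cc(cc1C)C)C>>[Cu:4](<-[C]1N(CCN1c1c(cc(C)cc1C)C)c1c(cc(C)cc1C)C)[CH2:2][CH2:3][C@@]1(C)COC([C@]12OC(=CC2=O)c1ccccc1)=O`

What sits on the metal? At the start Cu4 bears a dimesityl imidazolidinylidene carbene. H4 sits on Cu4 as well, and the alkene C2-C3, which hangs from the lactone ring, holds to Cu4 side-on. Which atoms move? As the drawing has it, C3-H4 forms while Cu4-H4 and Cu4-C3 break and C2-C3 drops from a double to a single bond. The step is the shift of a hydride from copper to the inner carbon of a bound alkene. In the product, Cu4 holds C2 by a single bond, and C3 carries the former H4.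

Now you ask what the picture leaves open. Which way does the addition run? The drawing set the direction of addition, the calculation did not choose it, and the direction that puts Cu4 on C3 is not told here. Can the hydride go elsewhere? Whether the hydride would take another group of the molecule first was not examined. And the spin? The complex was computed as a singlet at all three points.

Where do the values below come from? The energies and coordinates were obtained with OrbMol v2, a neural network potential; it was trained to reproduce ωB97M-V/def2-TZVPD, and geometries and energies carry a correction from a small network, which learned at that level from related steps but from none that leave copper on the end carbon. Take the shape first. At the start Cu4-H4 is 1.56 Å, at the transition state 1.62 Å. Cu4-C3 moves from 2.03 Å at the start to 2.04 Å at the saddle, and at the start C3-C2 is 1.38 Å, at the saddle point 1.45 Å. C3-H4 is 1.58 Å at the transition state. What about the product geometry? No bond lengths are quoted for the end, as too few were checked.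

Then the energies. Barriers are counted from the starting form, as gas-phase electronic energy. The step asks of you a climb of 13.3 kcal/mol to the saddle point. A single starting conformer underlies the barrier. Where does it finish? The step ends 15.9 kcal/mol below its start, and the product then faces a return barrier of 29.2 kcal/mol. What about the moving hydrogen? Zero-point energy is not part of the electronic energies, and a hydrogen moves in this step. And the rest of the cycle? Only this one step of the cycle was computed.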